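The forecaster could see the two structures and which bonds change, and it could see no number of the calculation. The structures are these: `c1(=O)[c:1]([cH:6]ccn1[C@H]1[C@@H]([C@H](O)[C@@H](CO)O1)O)[O:2][C:3]([CH:7]=[CH2:5])(C)C>>[C@H:6]1(C=CN([C@@H]2O[C@H](CO)[C@@H](O)[C@H]2O)C(=O)[C:1]1=[O:2])[CH2:5][CH:7]=[C:3](C)C`

What do the labels say? C3 bears two methyl groups and a vinyl group, whose carbons are C7 and C5. O2 joins C3 to the ring carbon C1. The ring has six atoms, and it carries a sugar on its nitrogen. C6 is the ring carbon next to C1, and it bears one hydrogen. As drawn, C5-C6 forms and C3-O2 breaks. In the product, C7-C3 has risen to a double bond and C5-C7 has dropped to a single bond. O2-C1 has risen to a double bond, and C1-C6 has dropped to a single bond.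

The drawing shows a Claisen shift of an allyl aryl ether.

What would the structures suggest for the barrier? The forecaster reasoned that a benzene ring would give up a great deal in such a step. It reasoned that a pyridone ring would give up less. The two methyl groups on C3 should weaken the bond to oxygen. They should also stabilize a partial positive charge at that tertiary centre. The ring nitrogen and the neighbouring carbonyl group should make the departing oxygen a better acceptor of charge. The sugar should matter little. The forecaster concluded that the barrier would lie below that of the parent aryl ether.

What lengths would suit the transition state? The forecaster reasoned that the tertiary centre would favour a loose, somewhat dissociative structure. C3-O2 should be strongly stretched there. C5-C6 should be long as well, since the step was not expected to be strongly product-like.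

How large is the barrier? A neural network potential named OrbMol v2 yielded geometries and energies. The zero is the starting minimum, with gas-phase electronic energy. For this step the computation finds a barrier that comes to 29.6 kcal/mol. The blind guess of 29.0 kcal/mol for the barrier proved 0.6 kcal/mol too low. The path began from one starting conformer.

And the balance of the step? Reactant and product stand apart by a reaction energy of 1.4 kcal/mol between the two end minima.

How far has each bond changed at the saddle point? Bond orders are of Wiberg's kind, taken from GFN2-xTB. The two bonds drawn as forming and breaking show a C5-C6 bond order of 0.31 at the saddle point and a C3-O2 bond order of 0.26. On the side of the ring, the saddle point has a C1-C6 bond order of 1.27 and an O2-C1 bond order of 1.49. The vinyl carbons and C3 show a C7-C3 bond order of 1.39 and a C5-C7 bond order of 1.51.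

What of the lengths? The reactant has C3-O2 at 1.46 Å in the path's first minimum, and the saddle point shows C3-O2 of length 2.12 Å at the transition state. The guess of 2.33 Å for C3-O2 lay 0.21 Å too long.

The remaining question concerns the new bond. The product has C5-C6 of length 1.56 Å at the path's product end, and the saddle point shows C5-C6 at 2.22 Å at the saddle point. The forecast of 2.50 Å for C5-C6 turned out 0.28 Å too long. The potential was built to copy ωB97M-V with def2-TZVPD. To agree with DFT on similar steps, the energy of the saddle point was lowered by three tenths of a kcal/mol.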